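I start from what is drawn: `CO[C:3]1=[C:6](OC(C)(C)C)[CH2:5][S:2](=O)(=O)[CH2:8]1>>CO[C:3]([C:6](OC(C)(C)C)=[CH2:5])=[CH2:8].O=[S:2]=O`.

The forecaster thought that both carbon-sulfur bonds would break in one transition state and that a diene would be left behind. The step drawn here, read from left to right, is a cheletropic loss of sulfur dioxide from a 3-sulfolene to a diene.

I read the structures before any number. The ring has five members. S2 carries two oxygens and sits between C5 and C8. C3 bears a methoxy group and C6 bears a tert-butoxy group. C3 and C6 share the double bond as drawn. On the right, C5 and C8 are methylene ends, and sulfur dioxide stands apart. So C5-S2 breaks and C8-S2 breaks. C5-C6 rises to a double bond, C3-C8 rises to a double bond, and C6-C3 drops to a single bond. I commit to that map.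

Now the forecaster's reasoning on the height of the climb. It expected the two ether groups to press on each other in the ring. It reasoned that ring opening would ease that pressure and lower the barrier. It also thought that both oxygen groups would support partial positive character at C3 and C6 as electron density drifted toward sulfur. The forecaster concluded that these two effects would trim the barrier somewhat.

Then the two ends. The forecaster reasoned that the ends would differ. It expected C5-S2 to feel a stronger push from the tert-butoxy group on C6 and to stretch further than C8-S2. It judged that the saddle point would lie near the midpoint of bond breaking, and it called that position central.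

That is the whole forecast. I move to the calculation, and energy comes first. The level is ωB97X-D/def2-TZVP//B3LYP-D3(BJ)/def2-SVP in the gas phase and the energies are given in enthalpy, unless something else is named; a barrier is counted from the reactant at its lowest located minimum. I want the balance of the step in hand. The step carries a reaction energy of 11.2 kcal/mol in enthalpy between the separate, relaxed molecules of the two sides at ωB97X-D/def2-TZVP//B3LYP-D3(BJ)/def2-SVP in the gas phase.

Next, the climb itself. Keeping the structures of the saddle point and of the minima on both sides as B3LYP-D3(BJ)/def2-SVP gave them, the barrier in enthalpy above the reactant at its lowest located minimum in the gas phase is 17.6 kcal/mol at B3LYP-D3(BJ)/def2-SVP, 28.3 kcal/mol at PBE0-D3(BJ)/def2-TZVP, 30.3 kcal/mol at ωB97M-V/def2-TZVP, 25.9 kcal/mol at ωB97X-D/def2-SVP and 30.4 kcal/mol at ωB97X-D/def2-TZVP. The blind forecast of 32.0 kcal/mol for the barrier in enthalpy above the reactant at its lowest located minimum at ωB97X-D/def2-TZVP//B3LYP-D3(BJ)/def2-SVP in the gas phase lies 1.6 kcal/mol over the calculated value and counts as a hit.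

Now the saddle point. It is a true one, with a single imaginary frequency of 290i cm-1.

I take the bond on the tert-butoxy side. The path opens with a C5-S2 distance of 1.83 Å at the reactant end of the path. At the top stands a C5-S2 distance of 2.38 Å at the transition state. The forecast of 2.45 Å for C5-S2 is 0.07 Å longer than the calculated value and counts as a hit.

I take the bond on the methoxy side in the same way. Here I read a C8-S2 distance of 1.83 Å at the reactant end of the path. The top of the path has a C8-S2 distance of 2.07 Å at the transition state. The forecast of 2.33 Å for C8-S2 is 0.26 Å longer than the calculated value.

Lengths settled, I ask how far the bonding has moved. Bond orders are Wiberg bond orders in the IAO basis and charges are IAO charges, at B3LYP-D3(BJ)/def2-SVP. The two breaking bonds carry a bond order of 0.33 for C5-S2 at the transition state, with a bond order of 0.51 for C8-S2 beside it. Along the carbon chain I read a bond order of 1.35 for C5-C6, a bond order of 1.20 for C3-C8 and a bond order of 1.37 for C6-C3.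

The motion at the top comes next. Of the stretching of the two breaking bonds in the imaginary mode, C5-S2 makes up 65%.

I put the progress on a common scale. C5-S2 stands at 57% of its change in bond order at the transition state, and C8-S2 stands at 36% of its change in bond order. On average the two breaking bonds stand at 46% of their change in bond order. The blind forecast that the transition state would be central holds: the saddle point is central.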